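How high is the barrier of the step `C[C:2]#[N+:6][CH-:10]/[CH:8]=[C:1](/c1ccccc1)[CH3:9]>>C/[CH:2]=[N:6]/[CH:10]=[CH:8]\[C:1](c1ccccc1)=[CH2:9]`, and which numbers can be quoted for that one saddle point?

H9-C2 has to form and H9-C9 has to break. As drawn, from left to right, this step is a [1,6] shift of hydrogen from a methyl group, cis to the dipole on the far carbon of the vinyl group, to the nitrile carbon of a C-vinyl nitrile ylide, giving a 2-azatriene. H9 travels from the methyl carbon C9 on C1 to the nitrile carbon C2, which also carries a methyl group. The chain between those two carbons runs through N6, C10, C8 and C1. As drawn, C9-C1 rises to a double bond, C1-C8 drops to a single bond, C8-C10 rises to a double bond and C2-N6 drops from a triple to a double bond. The reactant carries a formal positive charge on N6 and a formal negative charge on C10, and the product as drawn carries no formal charges.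

How high does the saddle point stand above the reactant? From which point of the path is that height counted? What do other levels give on the same geometries, and what does a continuum solvent change?

Every energy below needs a convention: the level is ωB97M-V/def2-TZVP//B3LYP-D3(BJ)/def2-SVP in the gas phase, the energies are given in electronic energy and a barrier is counted from the reactant at its lowest located minimum, unless something else is named. The step then has a barrier of 13.9 kcal/mol at ωB97M-V/def2-TZVP//B3LYP-D3(BJ)/def2-SVP in the gas phase, in electronic energy, above the reactant at its lowest located minimum. The count can also start from a different point on the path, and that start yields a barrier of 11.9 kcal/mol at ωB97M-V/def2-TZVP//B3LYP-D3(BJ)/def2-SVP in the gas phase, in electronic energy, above the minimum at the reactant end of the path.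

Next comes the level of theory, with the geometries left untouched. Keeping the structures of the saddle point and of the minima on both sides as B3LYP-D3(BJ)/def2-SVP gave them, the barrier in electronic energy above the reactant at its lowest located minimum in the gas phase is 12.4 kcal/mol at B3LYP-D3(BJ)/def2-SVP, 14.5 kcal/mol at M06-2X/6-311+G(d,p), 10.8 kcal/mol at PBE0-D3(BJ)/def2-SVP and 13.9 kcal/mol at ωB97M-V/def2-TZVP. Set beside the level of the geometries, in electronic energy in the gas phase, the change from B3LYP-D3(BJ)/def2-SVP to M06-2X/6-311+G(d,p)//B3LYP-D3(BJ)/def2-SVP raises the barrier, counted from the reactant at its lowest located minimum, by 2.1 kcal/mol. The same comparison applies to one further functional: in electronic energy in the gas phase, the change from B3LYP-D3(BJ)/def2-SVP to PBE0-D3(BJ)/def2-SVP//B3LYP-D3(BJ)/def2-SVP lowers the barrier, counted from the reactant at its lowest located minimum, by 1.6 kcal/mol.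

Last comes the continuum solvent, added at the level of the geometries. One solvent comes through two models: at B3LYP-D3(BJ)/def2-SVP, in electronic energy, a conductor-like polarizable continuum model of acetonitrile in place of the gas phase raises the barrier, counted from the reactant at its lowest located minimum, by 1.2 kcal/mol; at B3LYP-D3(BJ)/def2-SVP, in electronic energy, the SMD (solvation model based on density) continuum model of acetonitrile in place of the gas phase raises the barrier, counted from the reactant at its lowest located minimum, by 1.8 kcal/mol. The second solvent comes through the same two models: at B3LYP-D3(BJ)/def2-SVP, in electronic energy, a conductor-like polarizable continuum model of toluene in place of the gas phase moves the barrier, counted from the reactant at its lowest located minimum, by 0.7 kcal/mol: the two values count as about the same; at B3LYP-D3(BJ)/def2-SVP, in electronic energy, the SMD (solvation model based on density) continuum model of toluene in place of the gas phase raises the barrier, counted from the reactant at its lowest located minimum, by 1.2 kcal/mol.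

Where does the step lead once the former H9 is bonded to C2? The path shows a reaction energy of -17.0 kcal/mol at B3LYP-D3(BJ)/def2-SVP in the gas phase, in electronic energy, between the minima at the two ends of the path. It also shows a reaction energy of -24.5 kcal/mol at ωB97M-V/def2-TZVP//B3LYP-D3(BJ)/def2-SVP in the gas phase, in electronic energy, between the minima at the two ends of the path.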